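Which bonds change in the step below, how high is its barrier, and what margin does a further step of its class call for?

In `c1cncc([C:7](/[CH:2]=[CH:8]\[CH3:5])=[O:3])c1>>c1cncc(/[C:7](=[CH:2]/[CH:8]=[CH2:5])[OH:3])c1` the methyl carbon C5 is bonded to C8 and the carbonyl carbon C7 to C2, and a double bond joins C8 and C2. As drawn, from left to right, this step is a [1,5] sigmatropic shift of hydrogen from a methyl group, cis to the carbonyl group, to the oxygen of an enone or enal, giving a dienol.

The reactant `[CH3:5]/[CH:8]=[CH:2]\[C:7](=[O:3])c1cccnc1` is a ketone. C7 bears O3 by a double bond, C2 on one side, and on the other a pyridine ring, joined through a ring carbon two bonds from the ring nitrogen. C2 and C8 each bear one hydrogen, C5 bears three, among them H5, and O3 bears none. The reacting atoms form one chain from C5 through C8 and C2 to C7 and O3.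

H5-C5 breaks and H5-O3 forms. C5-C8 rises to a double bond, C8-C2 drops to a single bond, C2-C7 rises to a double bond, and C7-O3 drops to a single bond. The product `[CH2:5]=[CH:8]/[CH:2]=[C:7](\[OH:3])c1cccnc1` has a hydroxyl group at O3, a methylene end at C5 with two hydrogens, and an enol carbon C7 that bears O3 and the pyridine ring. As drawn, O3 and C8 stand cis across the new C2-C7 double bond.

In this class one molecule passes through the saddle point; level, geometries and harmonic frequencies: B3LYP-D3(BJ)/def2-SVP; an ideal gas, 298.15 K, 1 atm; barriers count from the reactant at its lowest located minimum. To the electronic barrier are added the changes in zero-point energy and thermal enthalpy and the entropy term, which is minus the temperature times the change in entropy. A barrier of 26.6 kcal/mol in free energy stands beside this step's electronic barrier of 27.9 kcal/mol: the correction is -1.3 kcal/mol. 225 of this class's steps give a median correction of -1.6 kcal/mol; their middle four fifths span -2.0 kcal/mol to -1.2 kcal/mol; the step told here lies inside that range. For a further step of the class: its electronic barrier less 1.6 kcal/mol, margin 0.4 kcal/mol: enough in at least four of five counted steps. On this step the rule predicts 26.3 kcal/mol, the calculation finds 26.6 kcal/mol, 0.3 kcal/mol away, inside the margin.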